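In `C/[CH:5]=[CH:4]\N` an amino group sits on C4 and a methyl group on C5, the two carbons of the double bond, and each of these carbons also carries one hydrogen; in `N[CH:2]=O` the carbon C2 carries a doubly bonded oxygen, an amino group and the hydrogen H2, and the product as drawn is `C[CH2:5][CH:4](N)[C:2](N)=O`. This step is classed by the bonds that change in it: a carbon-carbon bond forms, a carbon-hydrogen bond forms, a carbon-hydrogen bond breaks and a carbon-carbon double bond becomes a single bond; the other members are steps that start from two molecules, taken from a public data set and computed anew, that share this pattern. The class takes in which changing bonds share an atom and leaves out all else in a structure; in size the members go up to 10 non-hydrogen atoms. The alkene is an enamine, with its nitrogen directly on the double bond, and as drawn the methyl and amino groups stand on the same side of that bond. The other molecule is formamide, whose carbonyl carbon C2 holds the hydrogen that moves. The step adds formamide across the double bond, with H2 going to C5, the carbon with the methyl group, and C2 going to C4, the carbon with the amino group. Two bonds form, C5-H2 and C4-C2; C2-H2 breaks, and C4-C5 drops to a single bond. The product is an amino amide: C5 has become a methylene group, and C4 bears the amino group, one hydrogen, C5 and C2. At the saddle point C2, C4, C5 and H2 form a ring of four atoms. Barriers from the separated molecules, in electronic energy, in the gas phase, on geometries optimised at B3LYP-D3(BJ)/def2-SVP. 76.0 kcal/mol at B3LYP/def2-SVP, 70.5 kcal/mol at B3LYP-D3(BJ)/def2-SVP: this step's barrier moves by -5.5 kcal/mol between the two. Among the 86 steps of its class computed alike the median move is -5.7 kcal/mol; between -7.4 kcal/mol and -4.2 kcal/mol lie eight of ten: this step lies inside that span. What carries over to a next step computed alike is the barrier at B3LYP/def2-SVP plus the class's median, with an allowance of 1.7 kcal/mol, as an estimate of the barrier at B3LYP-D3(BJ)/def2-SVP: it held in eight of ten or more of these steps. With nothing added this step's barriers at B3LYP/def2-SVP and at B3LYP-D3(BJ)/def2-SVP lie 5.5 kcal/mol apart; the sum with the median, 70.3 kcal/mol, is 0.2 kcal/mol off, within the allowance. The 86 steps counted include this step.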